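`c1ccc([C:2]#[N+:1][N-:9][C:4](C2CC2)=[CH2:6])cc1`

In this step one bond has to be made, C2-C6, and none has to be broken, as drawn: `c1ccc([C:2]#[N+:1][N-:9][C:4](C2CC2)=[CH2:6])cc1>>c1ccc([C:2]2=[N:1][N:9]=[C:4](C3CC3)[CH2:6]2)cc1`. As drawn, from left to right, this step is a 1,5-electrocyclisation of an N-vinyl nitrile imine.

Take the left side first. C2 carries the phenyl ring and is drawn with a triple bond to N1, which bears a formal plus charge. N1 is joined to N9, which bears a formal minus charge. N9 is joined to C4, and C4 carries the cyclopropyl group and a double bond to C6, the methylene end of the chain. So the chain runs C2, N1, N9, C4, C6, and joining its two ends closes a ring.

Now the right side. The product holds a five-membered ring and carries no formal charge. The phenyl ring stays on C2 and the cyclopropyl group stays on C4. C2 is now bonded to the phenyl ring, N1 and C6. C6 still carries its two hydrogens.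

The rest of the bookkeeping can be read from the drawing. C4-C6 drops to a single bond, and N9-C4 rises to a double bond. C2-N1 is drawn triple on the left and double on the right. N9-N1 is drawn single on both sides.

What I want from the calculation are plain things about the closing of that ring. Two conventions come with the numbers. What follows is electronic energy at B3LYP-D3(BJ)/def2-SVP in the gas phase wherever nothing else is named, with each barrier counted from the minimum at the reactant end of the path. By bond order is meant the Wiberg bond order in the IAO basis, by charge the IAO charge.

The atoms to watch are C2 and C6, the two ends of the chain. 24% into the stretch of the path in which the bonds change, the electronic energy at B3LYP-D3(BJ)/def2-SVP in the gas phase stands at 16.1 kcal/mol above the minimum at the reactant end of the path; C2-C6 is 2.48 Å long (bond order 0.24).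

Where does the transition state lie? The transition state comes at 31% of the stretch of the path in which the bonds change.

How high is the climb to it? The path carries a barrier of 16.5 kcal/mol in electronic energy above the minimum at the reactant end of the path at B3LYP-D3(BJ)/def2-SVP in the gas phase. Beside it stands a barrier of 13.1 kcal/mol in electronic energy above the minimum at the reactant end of the path at ωB97M-V/def2-TZVP//B3LYP-D3(BJ)/def2-SVP in the gas phase.

How far has the bond change come at that transition state? Judged by how far the bond change has come at the transition state, 27% (under 40% early, over 60% late), the transition state is early; the per cent of the stretch says where it lies on the way, which is another measure. The path has a single stage.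

At what point of the stretch is C2-C6 half changed? C2-C6 is half changed at 48% of the stretch of the path in which the bonds change.

Look once more at C2 and C6. 99% into the stretch of the path in which the bonds change, the electronic energy at B3LYP-D3(BJ)/def2-SVP in the gas phase stands at 24.1 kcal/mol below the minimum at the reactant end of the path; C2-C6 is 1.65 Å long (bond order 0.96). The point at 99% of that stretch is not the path's end: its energy stands 16.3 kcal/mol above the minimum at the product end of the path. The step has a reaction energy of -40.4 kcal/mol in electronic energy between the minima at the two ends of the path at B3LYP-D3(BJ)/def2-SVP in the gas phase. On the same geometries the more reliable ωB97M-V/def2-TZVP gives this step a reaction energy of -51.7 kcal/mol.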